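`[CH2:7]=[N+:2]=[N-:8].COC(=O)c1ccc([C:6]#[CH:3])cc1>>COC(=O)c1ccc([C:6]2=[CH:3][N:8]=[N:2][CH2:7]2)cc1`

`[CH2:7]=[N+:2]=[N-:8].c1coc([C:6]#[CH:3])n1>>c1coc([C:6]2=[CH:3][N:8]=[N:2][CH2:7]2)n1`

As drawn, from left to right, either reaction is a 1,3-dipolar cycloaddition of a diazo compound to an alkyne.

The one change between the two structures is the group on C6 of the alkyne: the 4-(methoxycarbonyl)phenyl member carries a benzene ring there, the oxazol-2-yl member a ring of five atoms, three carbons, one oxygen and one nitrogen. In the 4-(methoxycarbonyl)phenyl member, one ring carbon of the benzene ring is bonded to C6, and the methyl ester stands on the ring carbon opposite, para to C6. In the oxazol-2-yl member, C6 is bonded to the ring carbon that lies between the ring oxygen and the ring nitrogen. In each member the group sits directly on an atom that gains a bond. The other partner is the same in both members: diazomethane, a chain of C7, N2 and N8, with a positive formal charge on N2, a negative one on N8 and two hydrogens on C7. The alkyne is terminal: C3 carries one hydrogen, and C6-C3 is a triple bond. Two bonds form, C7-C6 and N8-C3. No bond breaks outright as drawn: C7-N2 drops to a single bond, and C6-C3 drops to a double bond. Each product is a neutral ring of five atoms, C6, C3, N8, N2 and C7, with double bonds between C6 and C3 and between N8 and N2, C7 as its methylene carbon, and its member's group on C6.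

Two barriers that lie 1.0 kcal/mol or less apart count as too close to call; the numbers compared are electronic energies at B3LYP-D3(BJ)/def2-SVP; the zero of both barriers is the separated molecules; one set of geometries, from the gas phase, serves both media. In the gas phase the barrier is 14.3 kcal/mol for the 4-(methoxycarbonyl)phenyl member and 8.0 kcal/mol for the oxazol-2-yl member: the two lie 6.3 kcal/mol apart, and the oxazol-2-yl member has the lower barrier. In a conductor-like polarizable continuum model of acetonitrile the calculation gives 15.1 kcal/mol for the 4-(methoxycarbonyl)phenyl member and 10.3 kcal/mol for the oxazol-2-yl member, a gap of 4.8 kcal/mol with the oxazol-2-yl member as the lower. Set against the gas phase, the conductor-like model of acetonitrile moves the 4-(methoxycarbonyl)phenyl member's barrier by +0.8 kcal/mol and the oxazol-2-yl member's by +2.3 kcal/mol; the gap between the two, counted as the oxazol-2-yl member's barrier less the 4-(methoxycarbonyl)phenyl member's, changes from -6.3 kcal/mol to -4.8 kcal/mol, by 1.5 kcal/mol. Over 326 counted pairs, made of 312 reactions of this class, a barrier's move has a median size of 1.5 kcal/mol, a gap's move one of 0.6 kcal/mol, and eight of ten gaps move by no more than 1.4 kcal/mol; where the gap is called in the gas phase, in 225 pairs, the order holds in the conductor-like model of acetonitrile in 203, turns in 1 and is too close to call in 21; the count holds this pair too. When a further pair of the class is taken up, carry the gap over from the gas phase to the conductor-like model of acetonitrile unchanged and allow 1.4 kcal/mol, which covers eight cases of ten; against a gap's 0.6 kcal/mol, a barrier's own median move is 1.5 kcal/mol: twice as much or more; these numbers leave aside how near the continuum model comes to the truth. Here the gap moves by 1.5 kcal/mol and so lies beyond the 1.4 kcal/mol that eight of ten keep; the oxazol-2-yl member has the lower barrier in the gas phase and in the conductor-like model of acetonitrile alike: the order holds.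

How often such an estimate holds was counted on some computed cases of the class; for further cases it may hold less often.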